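`C[CH:1]=[N+:2]=[N-:5].CC[C:6]#[C:8]C>>CC[C:6]1=[C:8](C)[C@H:1](C)[N:2]=[N:5]1`

`C[CH:1]=[N+:2]=[N-:5].C[C:8]#[C:6]C(F)(F)F>>C[C@H:1]1[N:2]=[N:5][C:6](C(F)(F)F)=[C:8]1C`

The pair shown is made of two reactions of a single class: each time, from left to right as drawn, a 1,3-dipolar cycloaddition of a diazo compound to an alkyne.

The two reactions differ at one place: the group on C6 is ethyl in the ethyl member and trifluoromethyl in the trifluoromethyl member. On the left-hand side of each stands the same diazo compound, in which C1 carries a methyl group and a hydrogen and is double-bonded to N2, with a formal positive charge on N2 and a formal negative charge on the terminal N5. Beside it stands an alkyne with the triple bond C8-C6, a methyl group on C8 and the varied group on C6. On the right-hand side of each stands one molecule with a ring of five atoms: C1, N2, N5, C6 and C8. This ring has two bonds that the left-hand side lacks: C1-C8 forms, linking the diazo carbon to the methyl-bearing alkyne carbon, and N5-C6 forms, linking the terminal nitrogen to the other alkyne carbon. C1-N2 drops to a single bond, C8-C6 drops to a double bond, and the formal charges on N2 and N5 are gone. The varied group sits directly on C6, an atom whose bonds change, on both sides: on an alkyne carbon at the left, on a ring carbon bonded to N5 at the right.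

One definition serves both members: right-hand side less left-hand side, taken between the separate, relaxed molecules of the two sides; only the level changes; the reaction energies stay electronic and in the gas phase; two reaction energies within 1.0 kcal/mol of each other are too close to call; otherwise the more negative one is named as the lower; at neither level is a structure relaxed again: reactants and products stand as optimised at B3LYP-D3(BJ)/def2-SVP. Taken at M06-2X/def2-TZVP, the reaction energy is -52.9 kcal/mol in the ethyl member's case and -55.3 kcal/mol in the trifluoromethyl member's: a difference of 2.4 kcal/mol, and the trifluoromethyl member lies lower. At ωB97M-V/def2-TZVP, -58.4 kcal/mol is computed as the reaction energy of the ethyl member, -60.2 kcal/mol as that of the trifluoromethyl member; the trifluoromethyl member's reaction energy is the lower of the two, by 1.8 kcal/mol. On paper, the trifluoromethyl member's reaction forwards and the ethyl member's backwards add up to an exchange, whose energy is the trifluoromethyl member's reaction energy less the ethyl member's. Between M06-2X/def2-TZVP and ωB97M-V/def2-TZVP the shifts in reaction energy are -5.5 kcal/mol for the ethyl member, -4.9 kcal/mol for the trifluoromethyl member; the difference between the two changes by 0.6 kcal/mol, from -2.4 kcal/mol to -1.8 kcal/mol. For this class the count runs over 566 pairs, which draw on 491 reactions: a pair's difference changes by a median of 0.4 kcal/mol, against 5.2 kcal/mol for a reaction energy alone, both as sizes; in eight pairs out of ten the change is 0.7 kcal/mol or less; 446 pairs can be ranked at M06-2X/def2-TZVP, and at ωB97M-V/def2-TZVP the ranking is unchanged in 436, reversed in none and lost, as too close, in 10; the pairs counted for the class include this pair. Given a further pair from this class, no correction is applied: the difference at M06-2X/def2-TZVP is taken over at ωB97M-V/def2-TZVP, and eight times out of ten that misses by 0.7 kcal/mol or less; of the 446 ranked pairs the ranking survives in 436; a difference changes by 0.4 kcal/mol in the median, a reaction energy on its own shifts by 5.2 kcal/mol: at least twice as much; agreement between the two settings is counted; the accuracy of either level is a separate matter. Carried over unchanged, this pair's difference would be off by 0.6 kcal/mol, within the 0.7 kcal/mol allowed; and the trifluoromethyl member keeps the lower reaction energy from M06-2X/def2-TZVP to ωB97M-V/def2-TZVP.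

How often such an estimate holds was counted on some computed cases of the class; for further cases it may hold less often.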